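Formic acid and a dimethylamino-substituted carbamic acid react as `O=[CH:7][OH:8].CN(C)[C:3](O)=[O:9]>>O=[C:7]=[O:8].CN(C)[CH:3](O)[OH:9]`. How high is the barrier of this step, and what is its reaction energy? The answer is wanted in the following convention. Bond orders (Wiberg, IAO basis) and IAO charges are ours, at B3LYP-D3(BJ)/def2-SVP on the geometries of the RGD1 data set. The saddle point and the energies are that set's own: electronic energies at B3LYP-D3/TZVP in the gas phase, each side as the set optimised it, each molecule on its own. The set assigned the saddle point to this reaction with a trained classifier, and it reports no path followed from it at a DFT level.

The solution begins with the drawn structures. In the reactant `O=[CH:7][OH:8]`, C7 carries H7 and the hydroxyl oxygen O8 carries H8. In `CN(C)[C:3](O)=[O:9]`, C3 is double-bonded to O9 and also carries a hydroxyl group and the dimethylamino group. In the products, the former H7 sits on C3 and the former H8 sits on O9. Between the two sides C3-H7 forms and O9-H8 forms, while C7-H7 breaks and O8-H8 breaks. The carbon-oxygen bond C7-O8 rises to a double bond, and C3-O9 drops to a single bond. The reacting atoms C7, H7, C3, O9, H8 and O8 close a ring of six atoms at the transition state.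

What would one expect from the structures alone? The forecaster reasoned that the amino and hydroxyl groups on C3 push electron density into the carbonyl group, so that C3 should accept H7 poorly. The barrier was therefore expected to exceed that for a simple aldehyde. The forecaster thought that the cyclic, charge-neutral arrangement should keep the barrier below that of an ionic alternative. The forecaster argued that the same donation makes O9 basic, so that H8 should be taken up readily. It reasoned that C7-H7 should be stretched considerably, with H7 still near C7.

The geometry of the six-membered ring comes next. The optimised saddle point has C3-H7 at 1.46 Å and O9-H8 at 1.02 Å and C7-H7 at 1.33 Å and O8-H8 at 1.57 Å at the transition state. For the proton on the oxygen side, the forecast of 1.20 Å for O9-H8 is 0.18 Å longer than the calculated value. The forecast of 1.42 Å for C7-H7 is 0.09 Å longer than the calculated value and counts as a hit. On how far each kind of transfer has come: O9-H8 stands at 79% of its change in bond order, and C7-H7 stands at 45% of its change in bond order.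

Now the energies. The calculation finds a 29.8 kcal/mol barrier above the separate reactants. Regarding this height, the blind forecast of 40.0 kcal/mol for the barrier lies 10.2 kcal/mol over the calculated value. The two sides are compared by a reaction energy that comes to 3.3 kcal/mol. The back reaction meets a reverse barrier of 26.5 kcal/mol above the separate products.

In short: a barrier of 29.8 kcal/mol above the separate reactants at B3LYP-D3/TZVP; a reaction energy of 3.3 kcal/mol at B3LYP-D3/TZVP. A second calculation, at the more reliable ωB97M-V/def2-TZVP//B3LYP-D3(BJ)/def2-SVP and with each molecule at its lowest located minimum, gives this step a forward barrier of 39.1 kcal/mol.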